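`c1cccc(c1)-c1cc[c:7]([cH:2]c1)[C:5]([N:4]([CH2:1]c1ccccn1)[CH2:6]C(=O)O)=[O:3]`

We begin with the rings: a pyridine ring and a biphenyl unit, which is a pair of benzene rings joined by a single bond. The pyridine ring joins through the carbon beside its ring nitrogen to the methylene C1, and C1 sits on N4. The inner benzene ring bears the carbonyl carbon C5 at C7, with the outer ring at the position opposite C7 and the ring carbon C2 beside C7. N4 also carries the methylene C6, which leads to a carboxylic acid. We draw the whole molecule here: `c1cccc(c1)-c1cc[c:7]([cH:2]c1)[C:5]([N:4]([CH2:1]c1ccccn1)[CH2:6]C(=O)O)=[O:3]`

Our moving part is C5-N4, the bond that ties the carbonyl carbon, with its oxygen O3, to N4. No bond forms or breaks: this is a rotation about the bond from carbon to nitrogen of a tertiary amide. Around this bond we watch C6, C1 and O3. Both geometries and energies were obtained with OrbMol v2, a neural network potential.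

The forecaster had the drawing, the type of step and a note on the start, and no number. It reasoned that turning C5-N4 broke the donation of the nitrogen lone pair into the carbonyl, and that the aryl ring on C5, though twisted out of the amide plane, still competed a little for the carbonyl and made this amide turn more easily than a simple alkyl amide. Crowding between that ring and the neighbouring nitrogen substituent destabilised the planar minimum, and the mildly electron-withdrawing arms at C6 and C1 trimmed the donation further, which pointed to a lower barrier still. It then added a little back, for the acid arm began beside O3, where its hydroxyl could hydrogen-bond to the carbonyl oxygen, and that contact weakened during the turn. In the end rotamer the acid lay beside the aryl ring and lost easy access to O3, though it could still reach the pyridine nitrogen, so the forecaster placed the end slightly above the start. At the saddle it pictured nitrogen turning pyramidal and the bond stretching as it lost its double-bond character.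

We turn now to the calculation. Energies are gas-phase electronic energy, counted from the first minimum, except where stated. We find a saddle point 13.6 kcal/mol above the start in electronic energy. The barrier belongs to a single starting conformer. Alongside it stand a barrier of 14.5 kcal/mol in free energy (298 K, one atmosphere, low modes after Grimme) and a barrier of 15.5 kcal/mol in electronic energy for the way back. The second minimum sits 1.9 kcal/mol below the first in electronic energy, and in free energy at 298 K the end lies at -1.0 kcal/mol against the start.

We follow the atoms around the bond, with O3 as our reference. At the start C6 stands on the side of O3, and at the end C1 does. The torsion angle O3-C5-N4-C6 reads 67° at the transition state, against about 10° at the start and about 160° at the end. At the saddle point the dihedral angle O3-C5-N4-C1 comes to -65°; it is about -170° at the start and about -5° at the end. At the saddle point C6 and C1 straddle the carbonyl plane and lean toward O3. At the start C5-N4 is 1.37 Å, at the saddle point 1.44 Å, at the end 1.37 Å. The total of the bond angles around N4 goes from 360° at the start to about 340° at the saddle point and to 359° at the end. C5-O3 runs from 1.22 Å at the start to 1.21 Å at the saddle and to 1.22 Å at the end. C5-C7 turns as well on the way, and the tilt about C5-C7, counted from flat, moves from about 60° through about 0° in the transition structure to about 50°. At the start C5-C7 is 1.50 Å, at the transition state 1.49 Å, at the end 1.50 Å.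

Just one of the two ways over the top was calculated. We keep that path as the basis of our account. OrbMol v2 imitates ωB97M-V/def2-TZVPD.

We now set the forecast beside these values. On the barrier in electronic energy the forecaster gave 15.0 kcal/mol, which is 1.4 kcal/mol too high. The guess of 1.5 kcal/mol for the end minus the start in electronic energy came out 3.4 kcal/mol too high. The guess of 1.44 Å for the axis at the transition state met the computed value.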